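I look at the drawing before anything else: `c1cc(ccc1F)/[N:10]=[CH:6]/[C@@H]1[C@@]2(C)CCCC([C@@H]2C(C=C1C)=O)(C)C.C1CC[N:3]([C@@H]1[C:1]([OH:5])=O)/[CH:2]=[CH:9]/C>>C1/[N+:3](=[CH:2]\[C@@H:9](C)[C@H:6]([C@H]2C(=CC([C@H]3C(C)(C)CCC[C@]23C)=O)C)[NH:10]c2ccc(cc2)F)[C@@H](CC1)[C:1](=O)[O-:5]`. N10 carries a para-fluorophenyl ring. C6 carries one hydrogen and sits on a ring carbon of the fused framework. C9 carries a methyl group. C2 sits on N3, and N3 belongs to a five-membered ring. The ring carbon next to N3 bears the acid group, with H5 on O5.

The change drawn is an addition of a proline enamine to an imine.

I commit to the bond changes. C6-C9 forms as a new bond. N10-H5 forms as a new bond. H5-O5 breaks. C2-C9 turns into a single bond, N3-C2 becomes double and C6-N10 becomes a single bond. In the product N3 bears a positive charge and O5 a negative one.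

What would a forecaster say from the structures alone? The forecaster reasoned that attraction between the two partners would pull the saddle point down when counted from the isolated molecules. It thought the framework around C6 would work against that. The forecaster judged that the barrier would stay above the isolated molecules. For the energy of the whole step, the forecaster reasoned that trading two pi bonds for one new sigma bond would release energy. It expected the charges on N3 and O5 to cost energy. Close pairing and a contact from H5 to the carboxylate should recover part of that cost. The forecaster concluded that the step would release energy overall.

To put a height on the step I fix the convention: the measure is gas-phase electronic energy, from the separate molecules, where nothing else is named. The geometries and energies were taken from OrbMol v2 (a neural network potential). I take the bare electronic energy first. This step has a 13.3 kcal/mol barrier above the isolated molecules, in electronic energy. The blind guess of 6.0 kcal/mol for the barrier in electronic energy above the separated molecules lies 7.3 kcal/mol under the calculated value. The barrier comes from one initial conformer.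

In the treatment after Grimme each vibration's entropy lies between that of a harmonic oscillator and that of a free rotor, the softer the vibration the closer to the rotor, while zero-point energy and enthalpy stay harmonic. Free energy (298 K and 1 atm, Grimme's treatment of low modes) instead of electronic energy raises the barrier from the isolated molecules by 18.7 kcal/mol. I write the result down as a 32.0 kcal/mol barrier above the separate molecules, in free energy.

Now the zero of the count. Two partners give me two zeros: the molecules apart, and the partners in contact. The electronic barrier is 15.8 kcal/mol higher from the two partners' complex than from the separated molecules. The step then shows a 29.1 kcal/mol barrier above the partners' complex, in electronic energy. Free energy gives a 32.0 kcal/mol barrier above the partners' complex, in free energy.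

Where does the step lead? This step carries a -3.8 kcal/mol reaction energy between the separated, relaxed molecules of the two sides, in electronic energy. The blind forecast of -13.0 kcal/mol for the reaction energy in electronic energy between the isolated, relaxed molecules of both sides lies 9.2 kcal/mol under the calculated value. The step also carries a 12.0 kcal/mol reaction energy between the two end minima (the zero here is the complex, not the separated molecules), in electronic energy. The potential stands in for ωB97M-V in def2-TZVPD. To match DFT on similar steps, the energy of the saddle point was lowered by three tenths of a kcal/mol.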